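The 3-chlorophenyl member is drawn as `C/[N:4]=[CH:3]/[CH:5]=[C:9](/c1cccc(Cl)c1)[CH3:2]>>C[NH:4]/[CH:3]=[CH:5]\[C:9](c1cccc(Cl)c1)=[CH2:2]`, and the 3-nitrophenyl member as `C/[N:4]=[CH:3]/[CH:5]=[C:9](/c1cccc([N+](=O)[O-])c1)[CH3:2]>>C[NH:4]/[CH:3]=[CH:5]\[C:9](c1cccc([N+](=O)[O-])c1)=[CH2:2]`. The pair shown is made of two reactions of a single class: each time, from left to right as drawn, a [1,5] sigmatropic shift of hydrogen from a methyl group, cis to the imine carbon and facing the lone pair of nitrogen, to the nitrogen of a 1-azadiene, giving a dienamine.

A single change separates the two structures: the 3-chlorophenyl member has a chlorine atom on its phenyl ring, and the 3-nitrophenyl member has a nitro group at that same ring position. On the left-hand side of each reaction stands an imine with a carbon-carbon double bond next to it. The phenyl ring and a methyl group sit on C9; C2 is the methyl carbon, and H2 is one of its hydrogens. On the right-hand side stands a dienamine, with a methylene end at C2 and a nitrogen at N4 that now bears H2. The right-hand side has the H2-N4 bond, which the left-hand side lacks, and the H2-C2 bond is gone. C2-C9 rises to a double bond, and C5-C3 rises to a double bond. C9-C5 drops to a single bond, and C3-N4 drops to a single bond. The chlorine atom or nitro group stands on a ring carbon meta to the ring carbon bonded to C9. Two ring atoms lie between the carbon that carries it and C9, an atom whose bonds change, and this placing is the same on the left-hand and right-hand sides.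

Neither the kind of energy nor the level changes: each number is an electronic reaction energy at B3LYP-D3(BJ)/def2-SVP; one definition serves both members: right-hand side less left-hand side, taken between the reactant and the product, each at its lowest located minimum; in the solvent model no structure is relaxed again: reactants and products stand as optimised in the gas phase; two reaction energies within 1.0 kcal/mol of each other are too close to call; otherwise the more negative one is named as the lower. In the gas phase the 3-chlorophenyl member shows a reaction energy of 2.9 kcal/mol, the 3-nitrophenyl member one of 2.0 kcal/mol; with a difference of 0.9 kcal/mol no lower member is named. The reaction energies in a conductor-like polarizable continuum model of acetonitrile are 3.6 kcal/mol (the 3-chlorophenyl member) and 1.3 kcal/mol (the 3-nitrophenyl member); the difference comes to 2.3 kcal/mol, and the lower value belongs to the 3-nitrophenyl member. On paper, the 3-nitrophenyl member's reaction forwards and the 3-chlorophenyl member's backwards add up to an exchange, whose energy is the 3-nitrophenyl member's reaction energy less the 3-chlorophenyl member's. Putting the conductor-like model of acetonitrile in place of the gas phase shifts the 3-chlorophenyl member's reaction energy by +0.7 kcal/mol and the 3-nitrophenyl member's by -0.7 kcal/mol; the difference was -0.9 kcal/mol and becomes -2.3 kcal/mol: a change of 1.4 kcal/mol. The count for this class covers 146 pairs built from 120 reactions: 0.9 kcal/mol is the median size of a difference's change, 0.7 kcal/mol that of a reaction energy's shift; in eight pairs out of ten the change is 1.9 kcal/mol or less; a lower member can be named in the gas phase in 95 pairs: in the conductor-like model of acetonitrile the same member is lower in 87, the other in none, and the call is too close in 8; the pairs counted for the class include this pair. For a pair of the class that was not counted, carry the difference in the gas phase over unchanged; eight times out of ten the difference in the conductor-like model of acetonitrile lies within 1.9 kcal/mol of that; the ranking is kept in 87 of 95 ranked pairs; here the difference is no steadier than a single reaction energy, whose median shift is 0.7 kcal/mol against 0.9 kcal/mol; what is measured is the change of medium, not the error of the continuum model. For this pair the rule is off by 1.4 kcal/mol, a miss within the 1.9 kcal/mol that covers eight pairs in ten; in the gas phase no lower member can be named, while in the conductor-like model of acetonitrile the 3-nitrophenyl member lies lower.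

How often such an estimate holds was counted on some computed cases of the class; for further cases it may hold less often.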